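Let us put on the board what the forecaster could see, and what not. It had the drawn reactant `C=COCC(=C)Oc1ccccc1`, the drawn product `C=C(CCC=O)Oc1ccccc1`, the list of bonds that change, and the method. It had no energy, no distance and no bond order from the calculation.

We read the structures ourselves for a moment. With labels the step is `c1ccc(O[C:5]([CH2:9][O:1][CH:4]=[CH2:6])=[CH2:3])cc1>>c1ccc(O[C:5](=[CH2:9])[CH2:3][CH2:6][CH:4]=[O:1])cc1`. O1 sits between the methylene C9 and the vinyl carbon C4, and C4 carries the terminal methylene C6. On the other side, C9 is bonded to C5, which bears the phenoxy group and the terminal methylene C3. Going round, we have O1, C4, C6, C3, C5 and C9, and these six reacting atoms make up the ring of the transition state, a chair. O1-C9 breaks. C6-C3 forms. C4-O1 rises to a double bond, and C9-C5 rises to a double bond as well. C6-C4 drops to a single bond, and C5-C3 drops to a single bond.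

Now the forecast. The forecaster reasoned, mistakenly, that the phenoxy oxygen on C5 could donate a lone pair into whatever character develops at C5 as the carbon-oxygen bond loosens; any charge or radical character that this loosening gives the allyl unit sits on its ends, C9 and C3, not on the middle carbon C5. It expected this donation to bring the barrier down somewhat relative to the unsubstituted parent. The same donation should, it thought, let the breaking bond stretch a little more readily. The phenyl ring was thought to be a remote spectator. The forecaster argued that the new carbonyl group would make the step clearly exothermic, so that the transition state should lie on the early side. For the new carbon-carbon contact it expected a long distance at the saddle point, and for the breaking bond it guessed a clearly stretched one.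

We turn to the geometry of the saddle point, starting with the new bond. The optimised structure has C6-C3 measuring 2.39 Å at the transition state, and the same pair of atoms ends as C6-C3 measuring 1.55 Å at the product end of the path. On that distance, the blind forecast of 2.28 Å for C6-C3 at the transition state is 0.11 Å shorter than the calculated value and counts as a hit.

Next we look at the ether bond that has to open. It starts as O1-C9 measuring 1.41 Å at the reactant end of the path, and the saddle point shows O1-C9 measuring 1.91 Å at the transition state. The forecast of 1.98 Å for O1-C9 is 0.07 Å longer than the calculated value and counts as a hit.

Then we ask how high the saddle point lies. A word on conventions before the energy: what follows is electronic energy at B3LYP-D3(BJ)/def2-TZVP on geometries from B3LYP-D3(BJ)/def2-SVP in the gas phase wherever nothing else is named, with each barrier counted from the reactant at its lowest located minimum. The calculation gives a 28.5 kcal/mol barrier in electronic energy above the reactant at its lowest located minimum at B3LYP-D3(BJ)/def2-TZVP//B3LYP-D3(BJ)/def2-SVP in the gas phase. For the height of the climb, the blind forecast of 24.0 kcal/mol for the barrier in electronic energy above the reactant at its lowest located minimum at B3LYP-D3(BJ)/def2-TZVP//B3LYP-D3(BJ)/def2-SVP in the gas phase lies 4.5 kcal/mol under the calculated value. The other end of the profile comes with a reaction energy in electronic energy between the separate, relaxed molecules of the two sides at B3LYP-D3(BJ)/def2-TZVP//B3LYP-D3(BJ)/def2-SVP in the gas phase that comes to -18.5 kcal/mol.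

What remains on the board is where along the path this saddle point sits. For that we need bond orders, and here charges are IAO charges and bond orders are Wiberg bond orders in the IAO basis, at B3LYP-D3(BJ)/def2-SVP. In the computed structure we find a bond order of 0.29 for C6-C3 at the transition state and a bond order of 0.46 for O1-C9. Expressed as progress, C6-C3 has made 29% of its change in bond order, and O1-C9 has made 52% of its change in bond order. For the pair, the two forming and breaking bonds have made 41% of their change in bond order on average. As to the position of the transition state, the blind forecast that the transition state would be early does not hold: this is a central transition state.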